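Start at the reactant end of the path, where no bond has started to change and the two molecules are still separate. The reaction as drawn is `COC(=O)[C:4]#[N+:2][S-:9].c1coc([C:5]2=[CH:7]CCC2)n1>>COC(=O)[C:4]1=[N:2][S:9][C@@H:7]2CCC[C@:5]12c1ncco1`. The step drawn here, read from left to right, is a 1,3-dipolar cycloaddition of a nitrile sulfide to an alkene.

Take the nitrile sulfide, `COC(=O)[C:4]#[N+:2][S-:9]`. Its three reacting atoms form the chain C4, N2, S9. C4 is triply bonded to N2, N2 bears the formal positive charge, and S9, at the other end of the chain, bears the formal negative charge. C4 also bears a methyl ester group, attached through the carbonyl carbon of the ester. S9 has N2 as its only neighbour.

Now the alkene, `[CH:7]1=[C:5](c2ncco2)CCC1`. This is a cyclopentene with its double bond between C5 and C7. The ring has five carbons: C5, C7 and three methylene groups. C5 bears an oxazole ring, attached through the oxazole carbon that lies between its oxygen and its nitrogen. C5 therefore has three carbon neighbours and no hydrogen. C7 has two carbon neighbours and bears one hydrogen. The two ends of the alkene are thus different as drawn, and the drawing says which end goes where.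

Two bonds form. C4-C5 joins the ester-bearing carbon of the nitrile sulfide to the oxazole-bearing carbon of the alkene. S9-C7 joins the sulfur to the alkene carbon that bears the hydrogen. C4-N2 drops to a double bond, and C5-C7 drops to a single bond. Every atom of both molecules ends up in the one product, `COC(=O)C1=NS[C@@H]2CCC[C@]12c1ncco1`.

Reading the product: a new five-membered ring runs through C4, N2, S9, C7 and C5. It shares the C5-C7 bond with the old carbocycle, so the product is a fused bicycle. N2 and S9 stay bonded to each other, and the product is drawn with no formal charges. C4 still bears the ester group. C5 still bears the oxazole and now has four carbon neighbours. C7 has sulfur, two carbons and its hydrogen around it. Both C5 and C7 are drawn as defined stereocentres.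

How far a bond has come means the share that it has made of its change in Wiberg bond order between the path's two ends; energies are electronic, at B3LYP-D3(BJ)/def2-SVP, in the gas phase, counted from the complex of the two partners. 13.6 kcal/mol is the barrier, -32.9 kcal/mol the reaction energy. At the saddle point C4-C5 measures 2.26 Å (bond order 0.27) and S9-C7 measures 2.62 Å (bond order 0.32). 31%: so far, on the mean, the two forming bonds have come at the saddle point; over 410 steps of the class, computed alike, the median is 27%, and the middle eight tenths run from 22% to 32%: this step lies at the upper edge of that span, within a point of its end. Of these steps the half with a reaction energy of -33.6 kcal/mol or under has its saddle points at a median of 26%, the other half at 29%: in this class the bonds have come less far at the saddle points of the more downhill steps; this step is of the less downhill half. Beside two other classes computed alike, from the most downhill on, each with its median reaction energy and the median of how far the bonds have come at its saddle points: this step's class, 410 steps: -33.6 kcal/mol, 27%; a [3,3]-sigmatropic rearrangement of an allylic imidate to an amide (the Overman type), 90 steps: -19.1 kcal/mol, 45%; a four-electron ring opening of a 1-azetine, 284 steps: -6.2 kcal/mol, 46%. Within 5 points of the median of this step's class: there lie eight of ten or more of its steps, and so much a next step of the class has to allow for; less far the more downhill that next step is. For steps much like this one the more reliable ωB97M-V/def2-TZVP puts the reaction energy about 11 kcal/mol lower than B3LYP-D3(BJ)/def2-SVP does, which would make it about -44 kcal/mol for this step. At ωB97M-V/def2-TZVP the median reaction energy for this step's class would be about -44 kcal/mol in place of -33.6 kcal/mol.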